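Start with what the forecaster could see, and what it could not. The drawing in front of it, and now in front of you, is this: `C/[CH:1]=[CH:8]/[CH:5]=[CH:4]/COC/[CH:9]=[CH:3]/F>>C[C@H:1]1[CH:8]=[CH:5][C@H:4]2COC[C@@H:9]2[C@H:3]1F`. It had the structures, the bonds that change, the level, the medium and the path asked about. It had no number of the calculation.

As drawn, from left to right, this step is an intramolecular Diels-Alder reaction.

What can you read off the drawing? The chain C1, C8, C5, C4 carries two double bonds, C1-C8 and C5-C4, and C1 bears a methyl group. C9 and C3 share a third double bond, and C3 bears the fluorine. Three atoms, a methylene group, the oxygen and a second methylene group, link C4 to C9. The product has a six-membered carbon ring fused to a five-membered ring that holds the oxygen. Two bonds form, C1-C3 and C4-C9. C1-C8, C5-C4 and C3-C9 each drop to a single bond, and C8-C5 rises to a double bond.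

Which new bond should be the shorter one at the saddle point? The forecaster reasoned that the tether would pull C4 and C9 close. It expected C4-C9 to be the more advanced bond. It expected C1-C3 to trail because the diene terminus would have to swing in over a longer distance. It also thought the fluorine carbon would be the less reactive end of its double bond.

And the barrier? The forecaster reasoned that neither partner was strongly activated. It thought the tether would help by holding the partners together. It also argued that so short a tether would tax the transition state. The trans ring fusion was expected to fold less comfortably than its alternative.

Where should the saddle point sit on the path? The forecaster pictured both distances still beyond a full bond and the diene only partly flattened. It concluded that the transition state would be central.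

Now to the calculation. Unless something else is named, barriers are counted from the reactant at its lowest located minimum and given in free energy (harmonic, 1 M), in the gas phase, at ωB97M-V/def2-TZVP//B3LYP-D3(BJ)/def2-SVP. Take the two ends of the path first: the step carries a -29.2 kcal/mol reaction energy in free energy (harmonic, 1 M) between the reactant and the product, each at its lowest located minimum at ωB97M-V/def2-TZVP//B3LYP-D3(BJ)/def2-SVP in the gas phase. How high is the climb between them? The calculation gives a barrier of 33.1 kcal/mol in free energy (harmonic, 1 M) above the reactant at its lowest located minimum at ωB97M-V/def2-TZVP//B3LYP-D3(BJ)/def2-SVP in the gas phase. The blind forecast of 30.0 kcal/mol for the barrier in free energy (harmonic, 1 M) above the reactant at its lowest located minimum at ωB97M-V/def2-TZVP//B3LYP-D3(BJ)/def2-SVP in the gas phase turned out 3.1 kcal/mol too low.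

What about the geometry of that saddle point? The optimised structure has a single imaginary frequency of 494i cm-1. It also has a C4-C9 distance of 2.18 Å at the transition state. The forecast of 2.15 Å for C4-C9 turned out 0.03 Å too short, which counts as a hit. The other new bond shows a C1-C3 distance of 2.31 Å. The forecast of 2.35 Å for C1-C3 turned out 0.04 Å too long, which counts as a hit. For scale, the path ends with a C1-C3 distance of 1.56 Å at the product end of the path and a C4-C9 distance of 1.54 Å.

Next, the bonding at the saddle point. The charges are IAO charges and the bond orders are of Wiberg's kind, in the IAO basis, at B3LYP-D3(BJ)/def2-SVP. The new bonds show a C1-C3 bond order of 0.32 at the transition state and a C4-C9 bond order of 0.35. Along the chain you find a C1-C8 bond order of 1.50, a C8-C5 bond order of 1.37 and a C5-C4 bond order of 1.47. The third double bond has a C3-C9 bond order of 1.48. Along the path C4-C9 and C1-C3 change together, and the path runs in one stage. The calculation also assigns a synchronicity of 0.97 at the transition state. On average the two forming bonds stand at 34% of their change in bond order at the transition state. As to the place of the saddle point on the path, the blind forecast that the transition state would be central does not hold: this is an early transition state.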